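The forecaster in this case could see the structures, the bonds that change, the level of theory and the medium; it could see no number of the calculation. This discussion concerns one path through one transition state, and the claims below go no further than that path.

Drawn with labels on the reacting atoms, the step is `c1coc([C:3](/[CH:4]=[CH:9]/COC[CH:8]=[CH2:1])=[CH2:5])n1>>c1coc([C:3]2=[CH:4][C@@H:9]3COC[C@H:8]3[CH2:1][CH2:5]2)n1`. The step drawn here, read from left to right, is an intramolecular Diels-Alder reaction.

The structures show the following. In the reactant, C3 carries the oxazole ring and is bonded to both C5 and C4. C5 is a terminal methylene doubly bonded to C3, and C4 is doubly bonded to C9, so C5, C3, C4 and C9 make up the diene. From C9 a tether of three atoms, a methylene, the ether oxygen and a second methylene, runs to C8. C8 is doubly bonded to the terminal carbon C1, and this pair is the dienophile. Two bonds form, C9-C8 and C5-C1. In the drawing, C4-C3 rises to a double bond, while C9-C4, C3-C5 and C8-C1 each drop to a single bond. The product holds a six-membered ring fused to a five-membered ring that contains the ether oxygen. The path under discussion passes through a transition state with a trans ring fusion.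

A forecast from these drawings would have to cover three things: the barrier, the lengths of the two forming bonds, and the position of the transition state along the path. The forecaster judged the dienophile to be unactivated. It reasoned that the flexible ether tether would lose rotational freedom, at a cost on top of the electronic barrier of an unactivated cycloaddition. The trans arrangement on so short a tether should raise the barrier a little further. The forecaster reasoned that the short tether would force C9 and C8 into close contact. C9-C8 should therefore be the shorter of the forming bonds, and C5-C1 should be the longer one. The trans arrangement was thought to compress the geometry as well. The forecaster concluded that the transition state would be central.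

For the energies that come next, what follows is free energy (low modes after Grimme, 1 atm) at ωB97M-V/def2-TZVP on geometries from B3LYP-D3(BJ)/def2-SVP in the gas phase, with each barrier counted from the reactant at its lowest located minimum, wherever nothing else is named. The climb to the transition state comes out as a 26.4 kcal/mol barrier above the reactant at its lowest located minimum, in free energy (low modes after Grimme, 1 atm) at ωB97M-V/def2-TZVP//B3LYP-D3(BJ)/def2-SVP in the gas phase. The blind forecast of 30.0 kcal/mol for the barrier in free energy (low modes after Grimme, 1 atm) above the reactant at its lowest located minimum at ωB97M-V/def2-TZVP//B3LYP-D3(BJ)/def2-SVP in the gas phase turned out 3.6 kcal/mol too high. The step as a whole carries a reaction energy of -34.0 kcal/mol between the reactant and the product, each at its lowest located minimum, in free energy (low modes after Grimme, 1 atm) at ωB97M-V/def2-TZVP//B3LYP-D3(BJ)/def2-SVP in the gas phase.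

The saddle point itself has a single imaginary frequency of 446i cm-1, and the path has a single stage. C9-C8 makes up 39% of the stretching of the two forming bonds in the imaginary mode, and C5-C1 makes up 61% of the stretching of the two forming bonds in the imaginary mode. The optimised structure has C9-C8 measuring 2.25 Å at the transition state. The forecast of 2.15 Å for C9-C8 turned out 0.10 Å too short, which counts as a hit. Across the other pair of termini, the structure has C5-C1 measuring 2.29 Å. The forecast of 2.35 Å for C5-C1 turned out 0.06 Å too long, which counts as a hit. Set side by side, C5-C1 at the transition state, 2.29 Å, is longer than C9-C8, 2.25 Å. In the product, the two new bonds stand with C9-C8 measuring 1.53 Å at the product end of the path and C5-C1 measuring 1.54 Å.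

Lengths alone leave open how far the electrons have moved, and two further quantities speak to that: by bond order is meant the Wiberg bond order in the IAO basis, by charge the IAO charge, at B3LYP-D3(BJ)/def2-SVP. The charges come first. At one end of the diene the calculation has C9 with a charge of -0.14 e at the reactant end of the path and C9 with a charge of -0.12 e at the transition state. Its partner on the dienophile appears as C8 with a charge of -0.13 e at the reactant end of the path and C8 with a charge of -0.13 e at the transition state. The two terminal methylene carbons give C5 with a charge of -0.26 e at the reactant end of the path and C5 with a charge of -0.24 e at the transition state, then C1 with a charge of -0.30 e at the reactant end of the path and C1 with a charge of -0.29 e at the transition state.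

The forming bonds carry a C9-C8 bond order of 0.29 and a C5-C1 bond order of 0.36. Set against each other, the bond order of C5-C1 at the transition state, 0.36, is larger than that of C9-C8, 0.29. Within the diene, the structure has a C4-C3 bond order of 1.29 at the transition state, a C9-C4 bond order of 1.53 and a C3-C5 bond order of 1.46. The dienophile has a C8-C1 bond order of 1.55. Measured along the way from reactant to product, C9-C8 has covered 30% of the way to its product bond order, and C5-C1 has covered 35% of the way to its product bond order. On average the two forming bonds stand at 32% of their change in bond order. As to the position of the saddle point along the path, the blind forecast that the transition state would be central does not hold: the transition state is early.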